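The frontier orbitals of the two molecules in `[CH:5]#[N+:1][S-:3].Fc1ccc([CH:7]=[O:9])cc1>>Fc1ccc([C@H:7]2[CH:5]=[N:1][S:3][O:9]2)cc1` open the account: partner A is `[CH:5]#[N+:1][S-:3]`, which bears N1, S3 and C5, and partner B is `[O:9]=[CH:7]c1ccc(F)cc1`, which bears C7 and O9. The filled side offers the HOMO of partner A at -6.3 eV at B3LYP-D3(BJ)/def2-SVP and the HOMO of partner B at -7.2 eV at B3LYP-D3(BJ)/def2-SVP. The empty side offers the LUMO of partner A at -0.7 eV at B3LYP-D3(BJ)/def2-SVP and the LUMO of partner B at -2.0 eV at B3LYP-D3(BJ)/def2-SVP. Which pairing of a filled with an empty orbital lies closer? Here the gap from the HOMO of partner B to the LUMO of partner A at B3LYP-D3(BJ)/def2-SVP, 6.6 eV, is larger than the gap from the HOMO of partner A to the LUMO of partner B at B3LYP-D3(BJ)/def2-SVP, 4.3 eV.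

As drawn, from left to right, this step is a 1,3-dipolar cycloaddition of a nitrile sulfide to a carbonyl group. This way round is one of two ways in which these two partners could add; calculation alone does not settle which way such partners take in an experiment.

Which bonds have to change? C5-C7 forms, and S3-O9 forms. C7-O9 drops to a single bond. C5-N1 is drawn triple in partner A and double in the product, `Fc1ccc([C@H:7]2[CH:5]=[N:1][S:3][O:9]2)cc1`, whose new ring has five members. A fluorophenyl group stands on C7, and C5 carries a hydrogen.

How far apart are the reacting atoms at the saddle point? The optimised structure has 1.94 Å for C5-C7 and 2.45 Å for S3-O9 at the transition state. The path ends with a C5-C7 distance of 1.53 Å at the product end of the path and an S3-O9 distance of 1.73 Å.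

How far has each bond changed? Here by bond order is meant the Wiberg bond order in the IAO basis, by charge the IAO charge, at B3LYP-D3(BJ)/def2-SVP. The forming bonds carry a bond order of 0.46 for C5-C7 at the transition state and a bond order of 0.28 for S3-O9. The two multiple bonds stand at a bond order of 2.07 for C5-N1 and a bond order of 1.49 for C7-O9. In the calculation, C5-C7 has covered 48% of the way to its product bond order, and S3-O9 has covered 34% of the way to its product bond order. Where does that place the saddle point between the two ends? On average the two forming bonds stand at 41% of their change in bond order, and the saddle point is central. As for the course of the path, the path runs in one stage.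

Which partner gives electrons on the way there? Partner A has given up 0.21 e of charge at the transition state, and partner B has taken up 0.21 e of charge at the transition state. Sulfur S3 carries -0.08 e on S3 at the reactant end of the path and 0.25 e on S3 at the transition state.

What does it cost to bend each partner into shape? Energies now enter the account, and unless the sentence names something else, read every energy as electronic energy at ωB97M-V/def2-TZVP on geometries from B3LYP-D3(BJ)/def2-SVP in the gas phase and every barrier as measured from the separated molecules. For the bending, the electronic distortion energy of partner A at B3LYP-D3(BJ)/def2-SVP in the gas phase, 21.5 kcal/mol, is larger than that of partner B, 10.0 kcal/mol. Against that cost stands an electronic interaction energy of -17.8 kcal/mol between the two distorted partners at the transition state at B3LYP-D3(BJ)/def2-SVP in the gas phase.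

How high is the barrier? The calculation gives a barrier that comes to 17.7 kcal/mol in electronic energy above the separated molecules at ωB97M-V/def2-TZVP//B3LYP-D3(BJ)/def2-SVP in the gas phase.

Where does the step end? It closes with a reaction energy that comes to -23.8 kcal/mol in electronic energy between the separate, relaxed molecules of the two sides at ωB97M-V/def2-TZVP//B3LYP-D3(BJ)/def2-SVP in the gas phase.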